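`O=[CH:4]O.O[CH:5]=[O:2]`

Start with what sits on the reacting atoms. In both reactions the partner `O=CO` brings carbon C4 with its hydrogen H4, and the second partner brings a carbonyl made of carbon C5 and oxygen O2. In one member that second partner is `CC(C)(N)[CH:5]=[O:2]`, and in the other it is `O=CO`. As drawn, C5-H4 forms, C4-O2 forms, C4-H4 breaks and C5-O2 drops to a single bond, with the reacting atoms in a ring of four atoms at the transition state.

The one change is the group on C5, an atom that gains a bond. In the 2-aminopropan-2-yl member, C5 carries a carbon, and the nitrogen stands one carbon away from C5. In the hydroxy member, an oxygen is bonded straight to C5.

The forecaster reasoned that the outcome would hang on how willingly C5 would take H4 as a hydride. The forecaster reasoned that the amino group would sit one carbon removed and have no conjugation with the carbonyl. In that member the hydride acceptor should stay a good one. The lone pair of the hydroxy group should feed into the carbonyl and make C5 a poor hydride acceptor. The forecaster also expected the complex of the two acid molecules to be strongly bound, and that binding should add to the barrier. The forecaster concluded that the 2-aminopropan-2-yl member would have the lower barrier and that a definite gap would lie between the two.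

What follows is electronic energy at ωB97M-V/def2-TZVP on geometries from B3LYP-D3(BJ)/def2-SVP in the gas phase wherever nothing else is named, with each barrier counted from the complex of the two partners. The blind forecast that the 2-aminopropan-2-yl member would have the lower barrier holds: the barrier in electronic energy above the complex of the two partners at ωB97M-V/def2-TZVP//B3LYP-D3(BJ)/def2-SVP in the gas phase for the hydroxy member, 88.2 kcal/mol, is higher than that for the 2-aminopropan-2-yl member, 75.8 kcal/mol. On the size of the gap, the blind forecast of 6.0 kcal/mol for the gap by which the 2-aminopropan-2-yl member would lie below the other, both barriers taken in electronic energy above the complex of the two partners at ωB97M-V/def2-TZVP//B3LYP-D3(BJ)/def2-SVP in the gas phase, came out 6.4 kcal/mol too small. With the group on C5 swapped, the barrier in electronic energy above the complex of the two partners at ωB97M-V/def2-TZVP//B3LYP-D3(BJ)/def2-SVP in the gas phase of the hydroxy member lies 12.4 kcal/mol above that of the 2-aminopropan-2-yl member.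

Now the transition states, bond by bond. By bond order is meant the Wiberg bond order in the IAO basis, at B3LYP-D3(BJ)/def2-SVP. The group stands on C5, so the bond to look at next is the one that C5 takes on. For that bond, the share of its change in bond order that C5-H4 has made at the transition state of the 2-aminopropan-2-yl member, 38%, and the share of its change in bond order that H4-C5 has made at the transition state of the hydroxy member, 34%, are about the same. The carbonyl oxygen O2 reaches across to C4, and there the share of its change in bond order that C4-O2 has made at the transition state of the 2-aminopropan-2-yl member, 40%, is smaller than that at the transition state of the hydroxy member, 49%. Then comes the bond that breaks, C4-H4. For this one, the share of its change in bond order that C4-H4 has made at the transition state of the 2-aminopropan-2-yl member, 49%, and that at the transition state of the hydroxy member, 46%, are about the same. Each member also has one pair of bonds to set against each other: at the transition state of the 2-aminopropan-2-yl member, C4-O2 and C5-H4 are about equally far along, and at the transition state of the hydroxy member, C4-O2 and C4-H4 are about equally far along.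

Over all three bonds, the mean share of their change in bond order that the three forming and breaking bonds have made at the transition state of the 2-aminopropan-2-yl member, 42%, and that at the transition state of the hydroxy member, 43%, are about the same. On how evenly the bonds change, the synchronicity at the transition state of the 2-aminopropan-2-yl member, 0.92, and that at the transition state of the hydroxy member, 0.89, are about the same. Along the path, the transition state is central in both members. At the end of the step, the reaction energy in electronic energy between the minima at the two ends of the path at ωB97M-V/def2-TZVP//B3LYP-D3(BJ)/def2-SVP in the gas phase for the 2-aminopropan-2-yl member, -12.3 kcal/mol, is lower than that for the hydroxy member, 14.8 kcal/mol.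

Turning to the level used for the geometries, the 2-aminopropan-2-yl member has a barrier of 78.3 kcal/mol in electronic energy above the complex of the two partners at B3LYP-D3(BJ)/def2-SVP in the gas phase for the 2-aminopropan-2-yl member. The hydroxy member has a barrier of 92.8 kcal/mol in electronic energy above the complex of the two partners at B3LYP-D3(BJ)/def2-SVP in the gas phase for the hydroxy member.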